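The groups around the reacting atoms can be read straight off the drawn reaction, `C[Si](C)(C)[CH:9]=[C:2]=O.CC(C)[CH:8]=[O:1]>>CC(C)[C@H:8]1[C@H:9]([Si](C)(C)C)[C:2](=O)[O:1]1`. In the ketene `C[Si](C)(C)[CH:9]=[C:2]=O`, C9 carries a trimethylsilyl group and one hydrogen and is doubly bonded to C2. C2 bears no carbon or silicon substituent: it stands between two double bonds, one to C9 and one to an oxygen that carries no label. In the aldehyde `CC(C)[CH:8]=[O:1]`, C8 carries an isopropyl group and one hydrogen and is doubly bonded to O1. Silicon is thus attached directly to a reacting carbon of one partner, and the branched carbon of the isopropyl group directly to a reacting carbon of the other. Neither partner carries a formal charge, and neither does the product.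

Matching the labels across the arrow gives the connectivity of the product, `CC(C)[C@H:8]1[C@H:9]([Si](C)(C)C)[C:2](=O)[O:1]1`. C8 is bonded there to C9 and O1 to C2, so the carbon end of the aldehyde's double bond has joined the silyl-bearing carbon and its oxygen end has joined the central carbon of the ketene. Going round the product from O1, the sequence is C2, C9, C8 and back to O1: a four-membered ring of three carbons and one oxygen, a lactone. Two new bonds are needed for this ring, one carbon-carbon and one carbon-oxygen, and each partner supplies a double bond that ends up single. The unlabelled oxygen stays on C2 as the carbonyl oxygen of the lactone, outside the ring. The trimethylsilyl group stays on C9 and the isopropyl group on C8, and both of these ring carbons are drawn as stereocentres, each still holding one hydrogen. Every atom of both partners is present in the product, and no hydrogen has changed its place.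

Each number in a solvent rests on single points at the gas-phase geometries, in electronic energy at B3LYP-D3(BJ)/def2-SVP, and is set against the gas phase; the barrier is counted from the complex of the two partners; up to 0.5 kcal/mol counts as about the same. The calculation gives this step a barrier of 31.4 kcal/mol in the gas phase. With the conductor-like model, acetonitrile lowers the barrier by 0.9 kcal/mol; toluene lowers it by 0.5 kcal/mol: the second counts as about the same as in the gas phase. With SMD, acetonitrile lowers the barrier by 1.3 kcal/mol; toluene lowers it by 0.6 kcal/mol. Which of the two continuum models is used, the conductor-like one or SMD, moves the barrier by no more than 0.5 kcal/mol for either solvent. The charges are IAO charges. The labelled atoms are C9 and C2 of the ketene and C8 and O1 of the aldehyde: C9-C8 and C2-O1 form, C9-C2 drops to a single bond and C8-O1 drops to a single bond. Signs aside, the labelled atoms bear about as much charge at the transition state as at the reactant end of the path. Of every 100 steps computed alike whose labelled atoms bear about as much charge, signs aside, at the transition state, acetonitrile in the conductor-like model lowers the barrier in 46, leaves it about the same in 36 and raises it in 18: this step is one of the 46 with the lower barrier; in SMD acetonitrile lowers this step's barrier.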